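`N#Cc1ccc([C:4](=[O:2])[SiH3:8])cc1`

In the reactant, the carbonyl carbon C4 bears three groups: the doubly bonded oxygen O2, a silyl group whose silicon Si8 carries three hydrogens, and a benzene ring with a cyano group para to C4. The reaction as drawn is `N#Cc1ccc([C:4](=[O:2])[SiH3:8])cc1>>N#Cc1ccc([C:4][O:2][SiH3:8])cc1`. The step drawn here, read from left to right, is a 1,2-shift of silicon from carbon to oxygen in an acylsilane. The molecule on the left is an acylsilane whose acyl part is a para-cyanobenzoyl group, and O2 in it has C4 as its one neighbour. The molecule on the right is a siloxycarbene. There C4 has two neighbours, O2 and a ring carbon, and bears no hydrogen. C4 is a divalent carbon as drawn. Both molecules are drawn neutral. O2 now stands between C4 and Si8, with two neighbours of its own. Si8-O2 is the new bond on the product side. Si8-C4 is gone from it, and Si8 has O2 and its three hydrogens as neighbours. C4-O2 drops to a single bond. The geometries come from B3LYP-D3(BJ)/def2-SVP and stay the same at both levels; by reaction energy is meant the difference between the reactant and the product, each at its lowest located minimum; electronic energies in the gas phase are used throughout. This step's reaction energy reads 32.7 kcal/mol at B3LYP-D3(BJ)/def2-SVP and 28.9 kcal/mol at B3LYP-D3(BJ)/def2-TZVP, a shift of -3.8 kcal/mol. Over 105 counted steps of this class, the shift has a median of -3.7 kcal/mol, eight of ten from -4.2 kcal/mol to -3.3 kcal/mol; this step is among those counted and lies inside that span. With a further step of this class in hand, the reaction energy at B3LYP-D3(BJ)/def2-TZVP is estimated as the one at B3LYP-D3(BJ)/def2-SVP less 3.7 kcal/mol, with a margin of 0.5 kcal/mol (how far the span above reaches from its median); what the margin covers is the shift's spread among the counted steps, not the error of either level. This step by the rule: 32.7 kcal/mol less 3.7 kcal/mol comes to 29.0 kcal/mol; at B3LYP-D3(BJ)/def2-TZVP the calculation gives 28.9 kcal/mol, a gap of 0.1 kcal/mol, inside the margin.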